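Which groups sit on the reacting atoms? Nothing should be assumed here, and the drawing is the place to begin: `C[N-:1][N+:6]#[C:2]C(F)(F)F.C[C:3](C)=[CH:8]OC(F)(F)F>>C[N:1]1[N:6]=[C:2](C(F)(F)F)[C@H:8](OC(F)(F)F)[C:3]1(C)C`. Partner A is `C[N-:1][N+:6]#[C:2]C(F)(F)F`, which bears N1, C2 and N6, and partner B is `C[C:3](C)=[CH:8]OC(F)(F)F`, which bears C3 and C8. C2 carries a trifluoromethyl group and N1 a methyl group. N6, between them, carries no group of its own. On the other molecule, C3 carries two methyl groups, while C8 carries one hydrogen and a trifluoromethoxy group. The step drawn here, read from left to right, is a 1,3-dipolar cycloaddition of a nitrile imine to an alkene. What must change? Two bonds form, C2-C8 and N1-C3, and a five-membered ring closes. The C8-C3 double bond drops to a single bond. C2-N6 is drawn triple on the left and double on the right.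

From these structures alone, what might one guess? The forecaster reasoned that the trifluoromethyl group makes C2 a good acceptor. It judged C8 to be the unshielded end of the alkene. It expected the C2-C8 contact to lead. N1 would have to push past the two methyl groups on C3, so the N1-C3 contact should lag. The forecaster expected C2-C8 to be clearly further along at the transition state. The forecaster thought the trifluoromethyl group would help the barrier. It reasoned that the weak donor power of the trifluoromethoxy group and the new quaternary carbon at C3 would raise it.

What must be settled next is the geometry of the saddle point, which a calculation alone can give. There the reacting atoms form a ring of five atoms. The optimised structure has 2.27 Å for C2-C8 and 2.48 Å for N1-C3 at the transition state. For comparison, the path finishes with a C2-C8 distance of 1.50 Å at the product end of the path and an N1-C3 distance of 1.49 Å. The blind forecast of 2.15 Å for C2-C8 at the transition state proved 0.12 Å too short, which counts as a hit. The forecast of 2.50 Å for N1-C3 proved 0.02 Å too long, which counts as a hit.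

Distance is one measure, and a second needs defining: the charges are IAO charges and the bond orders are of Wiberg's kind, in the IAO basis, at B3LYP-D3(BJ)/def2-SVP. With that settled, how far has each new bond come? C2-C8 stands at 26% of its change in bond order at the transition state, and N1-C3 stands at 19% of its change in bond order. The calculation also reports a synchronicity of 0.85 at the transition state. And the relation between the two new bonds? The blind forecast that C2-C8 would be further along than N1-C3 at the transition state has the numbers leaning in its favour: they put C2-C8 ahead, though not by enough on every measure for a firm call. What of the bonds that give up order? The same structure carries a C8-C3 bond order of 1.60 at the transition state and an N1-N6 bond order of 1.52. The latter bond is drawn single on both sides, and gives up order only by this computed measure.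

Is there one stage or several, and where does the saddle point lie? Along the path the bonds change in one stage. On average the two forming bonds stand at 22% of their change in bond order at the transition state, and this is an early transition state.

Only now can height be asked about, and the terms need fixing: unless the sentence names something else, read every energy as electronic energy at ωB97X-D/def2-TZVP on geometries from B3LYP-D3(BJ)/def2-SVP in the gas phase and every barrier as measured from the separated molecules. The climb comes out as an 11.5 kcal/mol barrier above the separated molecules, in electronic energy at ωB97X-D/def2-TZVP//B3LYP-D3(BJ)/def2-SVP in the gas phase. The blind forecast of 13.0 kcal/mol for the barrier in electronic energy above the separated molecules at ωB97X-D/def2-TZVP//B3LYP-D3(BJ)/def2-SVP in the gas phase proved 1.5 kcal/mol too high, which counts as a hit.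

What does it cost to bend each partner into shape, and what comes back from their contact? The 12.3 kcal/mol of electronic energy to distort partner A, the 6.1 kcal/mol of electronic energy to distort partner B and the electronic interaction energy of -14.3 kcal/mol between them add up to the barrier of 4.1 kcal/mol in electronic energy above the separated molecules at B3LYP-D3(BJ)/def2-SVP in the gas phase.

Where does the step end? The path closes with a reaction energy of -68.5 kcal/mol between the separate, relaxed molecules of the two sides, in electronic energy at ωB97X-D/def2-TZVP//B3LYP-D3(BJ)/def2-SVP in the gas phase.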